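Question: which bonds change in `N#C[C@H:2]1[C:8](=O)[CH:5]=[C:9]1c1ccoc1>>N#C/[CH:2]=[C:9](/c1ccoc1)[CH:5]=[C:8]=O`, and how high is the barrier of this step?

The bond to be broken is C8-C2, and no bond forms between atoms that were unbonded in the reactant. C9-C2 rises to a double bond, C8-C5 rises to a double bond, and C5-C9 drops to a single bond. Those four changes are all the bond bookkeeping of the step.

The reactant as drawn is a cyclobutenone, with a four-membered ring of C2, C8, C5 and C9. C8 is the carbonyl carbon and carries the one oxygen attached to the ring. C5 bears one hydrogen and is double-bonded to C9. C9 carries a furan ring, attached through a ring carbon that is not next to the furan oxygen. C2 carries a hydrogen and the cyano group and is joined to both C8 and C9. It is the one stereocentre of the drawn reactant.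

Now read across the arrow. Cutting C8-C2 removes the four-membered ring and leaves an open chain of the same carbons in the sequence C2, C9, C5, C8. C8 ends as the middle atom of a ketene, double-bonded to its oxygen and to C5. C9 still bears the furan ring and is now double-bonded to C2. C2 keeps its hydrogen and its cyano group, and it is a stereocentre no more. No hydrogen moves between atoms, and the furan ring and the cyano group appear unchanged on both sides. The product is therefore a vinylketene with a cyano group at the far end of the chain. What the structures leave open is the height of the saddle point between them.

Energies are electronic, at B3LYP-D3(BJ)/def2-SVP; the barrier is counted from the minimum at the reactant end of the path; each number in a solvent rests on single points at the gas-phase geometries and is set against the gas phase; 0.5 kcal/mol or less counts as about the same. For this ring opening the calculation arrives at a barrier of 21.3 kcal/mol in the gas phase. With the conductor-like model, acetonitrile lowers the barrier by 0.6 kcal/mol; toluene lowers it by 0.2 kcal/mol: the second counts as about the same as in the gas phase. With SMD, acetonitrile lowers the barrier by 0.1 kcal/mol; toluene raises it by 0.2 kcal/mol: both count as about the same as in the gas phase. The conductor-like model and SMD lie within 0.5 kcal/mol of each other in the barrier, for each solvent. The charges are IAO charges. The labelled atoms are the carbons C2, C5, C8 and C9, and at them C8-C2 breaks, C8-C5 and C9-C2 rise to double bonds, and C5-C9 drops to a single bond. At the transition state the labelled atoms bear 0.24 e more charge, signs aside, than at the reactant end of the path. Take 100 steps computed alike whose labelled atoms bear over 0.10 e more charge, signs aside, at the transition state: acetonitrile in the conductor-like model lowers the barrier in 64 of them, leaves it about the same in 20 and raises it in 16; this step is among the 64 with the lower barrier; in SMD acetonitrile leaves this step's barrier about the same.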